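`CC(=O)/[CH:6]=[N+:3](/C)[O-:8].N#CC[CH:1]=[CH2:4]>>CC(=O)[C@@H:6]1[N:3](C)[O:8][C@@H:1](CC#N)[CH2:4]1`

`CC(=O)/[CH:6]=[N+:3](/C)[O-:8].FC(F)(F)C(F)(F)[CH:1]=[CH2:4]>>CC(=O)[C@H:6]1[N:3](C)[O:8][C@H:1](C(F)(F)C(F)(F)F)[CH2:4]1`

As drawn, from left to right, either reaction is a 1,3-dipolar cycloaddition of a nitrone to an alkene.

One group is the whole change between the two drawings: the cyanomethyl member has a cyanomethyl group on C1, and the pentafluoroethyl member has a pentafluoroethyl group on that same atom. Everything else in the two partners is identical.

Start with the nitrone, the same molecule in both members. C6 is double-bonded to N3 and carries one hydrogen and an acetyl group. N3 carries a methyl group and the formal positive charge, and O8, bonded to N3, carries the formal negative charge.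

The alkene partner has a methylene end, C4, double-bonded to C1, and C1 carries one hydrogen plus the group that differs. In the cyanomethyl member, a methylene links C1 to the cyano group. In the pentafluoroethyl member, a difluoromethylene carbon links C1 to a trifluoromethyl group.

Two bonds form in each member: C6-C4 joins the nitrone carbon to the methylene end, and O8-C1 joins the nitrone oxygen to the substituted alkene carbon. C6-N3 drops to a single bond, and so does C4-C1. No bond is drawn as breaking.

So the varied group sits directly on a bond-forming atom, C1, though none of its own bonds changes.

Each product is a neutral, saturated ring of five atoms: O8, N3, C6, C4 and C1. N3 keeps its methyl group, C6 its acetyl group and C1 the varied group, and C4 is now the ring methylene.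

The energies in both media rest on the geometries optimised in the gas phase; for either member a barrier is the height above the separated molecules; the numbers compared are electronic energies at B3LYP-D3(BJ)/def2-SVP; no lower barrier is named where the two lie within 1.0 kcal/mol.

The cyanomethyl member comes to a barrier of 7.2 kcal/mol in the gas phase, the pentafluoroethyl member to one of 6.1 kcal/mol; the gap is 1.1 kcal/mol, and the lower barrier is the pentafluoroethyl member's.

In a conductor-like polarizable continuum model of acetonitrile the calculation gives 11.3 kcal/mol for the cyanomethyl member and 8.9 kcal/mol for the pentafluoroethyl member; the gap is 2.4 kcal/mol, and the lower barrier is the pentafluoroethyl member's.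

From the gas phase to the conductor-like model of acetonitrile the cyanomethyl member's barrier moves by +4.1 kcal/mol and the pentafluoroethyl member's by +2.8 kcal/mol; the gap, the pentafluoroethyl member's barrier less the cyanomethyl member's, goes from -1.1 kcal/mol to -2.4 kcal/mol: a move of 1.3 kcal/mol.

Taking the counted pairs of the class together, 161 pairs of 208 reactions, 2.9 kcal/mol is the median size of a barrier's move and 0.4 kcal/mol that of a gap's; eight of ten gaps move by 1.0 kcal/mol or less; of the 97 pairs whose gap is called in the gas phase, the order is kept in the conductor-like model of acetonitrile by 78, turned round by 2 and too close to call for 17; this pair is one of those counted.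

Where a further pair of the class comes in, the gap in the gas phase carries over to the conductor-like model of acetonitrile as it is, within 1.0 kcal/mol in eight cases of ten; a single barrier is another matter: its median move, 2.9 kcal/mol, is at least twice the gap's, 0.4 kcal/mol; none of these numbers says how accurate the continuum model is.

For this pair the gap's move is 1.3 kcal/mol: beyond the 1.0 kcal/mol of eight in ten; the pentafluoroethyl member has the lower barrier in the gas phase and in the conductor-like model of acetonitrile alike: the order holds.

How often such an estimate holds was counted on some computed cases of the class; for further cases it may hold less often.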